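`[C@H](CC)(Nc1c(c(=O)c1=O)Nc1cc[cH:1][c:5](c1O)[C:2](=[O:6])[N:4]1[CH2:7]C[C@H](CO)[CH2:3]1)c1ccccc1`

On the carbonyl side of the moving bond sit O6 and C5, a benzene ring carbon flanked by C1 and by a ring carbon carrying a hydroxyl group. On the nitrogen side, N4 belongs to a pyrrolidine ring and holds two ring methylenes, C3 and C7. These two differ: the ring carbon beyond C3 bears a hydroxymethyl group, while a bare methylene follows C7. Farther along the benzene ring, an amino link leads to a cyclobutenedione ring with a second amino arm, which ends in a phenylpropyl group. Here is the whole molecule: `[C@H](CC)(Nc1c(c(=O)c1=O)Nc1cc[cH:1][c:5](c1O)[C:2](=[O:6])[N:4]1[CH2:7]C[C@H](CO)[CH2:3]1)c1ccccc1`. No bond forms or breaks: this is a rotation around the carbon-nitrogen bond in a tertiary amide. My notes follow one computed path. Coordinates and energies were obtained with the neural network potential OrbMol v2.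

Questions to keep in mind: which methylene faces O6 at each end, and how do the arms on N4 sit at the top? Does N4 stay level there? Does the benzene ring stay put while the amide turns? Do the two ends differ in energy?

First, the swap. C7 and C3 trade places: C7 is on the side of O6 at the outset, C3 at the finish. At the top both groups on N4 lean toward O6, one on each face of the carbonyl plane. The torsion angle O6-C2-N4-C7 reads 58° at the top, against about 0° at the outset and about 160° at the finish. The torsion angle O6-C2-N4-C3 passes from about -160° through -59° at the top to about 0°.

Next, the bond itself and its nitrogen. C2-N4 goes from 1.35 Å at the outset to 1.43 Å at the top and to 1.35 Å at the finish. The total of the bond angles around N4 is 357° at the outset, about 330° at the top and 357° at the finish.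

Now the aryl side. C5-C2 turns as well on the way. At the outset the tilt about C5-C2, counted from flat, is about 30°, at the top about 0°, at the finish about 30°. C2-C5 is 1.49 Å at the outset, 1.46 Å at the top and 1.49 Å at the finish. OrbMol v2 stands in for ωB97M-V with def2-TZVPD. C2-O6 runs from 1.24 Å through 1.23 Å at the top to 1.24 Å. Barriers start from the starting form, as gas-phase electronic energy. The whole turn takes a climb of 14.1 kcal/mol to the saddle point. The path started from one starting conformer. The end minus the start is 0.3 kcal/mol, too little to call one the lower. Only one of the two paths over the top was computed.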